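What can be read off the drawn structures before any energy is asked for? In `Br[C:2]#[N+:6][O-:8]` the carbon C2 carries a bromine and is triply bonded to N6, which bears a formal positive charge; O8, on the other side of N6, bears the negative one. In `C[C:7](C)=[CH2:3]` the alkene carbon C7 holds two methyl groups, while C3 is a plain methylene end. The product `C[C:7]1(C)[C:2](Br)=[N:6][O:8][CH2:3]1` tells which atoms have to meet. C2-C7 forms, joining the brominated carbon to the dimethyl-substituted carbon. O8-C3 forms at the methylene end. C2-N6 drops to a double bond, and C7-C3 drops to a single bond. At the saddle point the reacting atoms form a ring of five atoms: C2, N6, O8, C3 and C7.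

How high is the barrier, and what does the reaction give back? A number means nothing until its convention is fixed, and here energies are given in electronic energy at B3LYP-D3(BJ)/def2-SVP in the gas phase, unless something else is named, and a barrier is counted from the separated molecules. That level is also the one at which the saddle point and the minima were optimised; the other levels are single points on those geometries. At the geometry's own level the step has a barrier in electronic energy above the separated molecules at B3LYP-D3(BJ)/def2-SVP in the gas phase that comes to 7.9 kcal/mol. The cycloaddition comes with a reaction energy of -49.1 kcal/mol in electronic energy between the separate, relaxed molecules of the two sides at B3LYP-D3(BJ)/def2-SVP in the gas phase.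

How much of this belongs to the level chosen? Take the level with the same basis set to begin with. On the same geometries the step has a barrier in electronic energy above the separated molecules at B3LYP/def2-SVP//B3LYP-D3(BJ)/def2-SVP in the gas phase that comes to 15.3 kcal/mol. Stated as a shift, going from B3LYP-D3(BJ)/def2-SVP to B3LYP/def2-SVP//B3LYP-D3(BJ)/def2-SVP, in electronic energy in the gas phase, raises the barrier, counted from the separated molecules, by 7.4 kcal/mol. For the two sides, the calculation gives a reaction energy of -41.8 kcal/mol in electronic energy between the separate, relaxed molecules of the two sides at B3LYP/def2-SVP//B3LYP-D3(BJ)/def2-SVP in the gas phase.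

What of a different functional with the triple-zeta basis? The computed answer is a barrier in electronic energy above the separated molecules at PBE0-D3(BJ)/def2-TZVP//B3LYP-D3(BJ)/def2-SVP in the gas phase that comes to 10.5 kcal/mol. Against the geometry's own level, going from B3LYP-D3(BJ)/def2-SVP to PBE0-D3(BJ)/def2-TZVP//B3LYP-D3(BJ)/def2-SVP, in electronic energy in the gas phase, raises the barrier, counted from the separated molecules, by 2.6 kcal/mol. Beside it stands a reaction energy of -53.6 kcal/mol in electronic energy between the separate, relaxed molecules of the two sides at PBE0-D3(BJ)/def2-TZVP//B3LYP-D3(BJ)/def2-SVP in the gas phase.

One level remains to be asked. It yields a barrier in electronic energy above the separated molecules at ωB97X-D/def2-TZVP//B3LYP-D3(BJ)/def2-SVP in the gas phase that comes to 15.1 kcal/mol. With it goes a reaction energy of -51.4 kcal/mol in electronic energy between the separate, relaxed molecules of the two sides at ωB97X-D/def2-TZVP//B3LYP-D3(BJ)/def2-SVP in the gas phase. As for the shift, going from B3LYP-D3(BJ)/def2-SVP to ωB97X-D/def2-TZVP//B3LYP-D3(BJ)/def2-SVP, in electronic energy in the gas phase, raises the barrier, counted from the separated molecules, by 7.2 kcal/mol.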